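A: How far does the barrier of this step differ from one level of theory to the next?

B: Let us start with the drawing, `[CH:9]#[N+:1][CH2-:3].CC(=O)OC[C:6]1=[CH:5]CCC1>>CC(=O)OC[C@@:6]12CCC[C@@H:5]1[CH2:3][N:1]=[CH:9]2`. In the small partner, N1 stands between two carbons and bears the formal positive charge. C9 is a terminal carbon with one hydrogen, and C3 is a methylene end with the formal negative charge. The other partner has a five-membered ring with a double bond between C6 and C5. C5 bears one hydrogen and a ring methylene group. C6 bears a ring methylene group and, outside the ring, a methylene group joined through oxygen to an acetyl group. Reading across the arrow, C9-C6 forms, C3-C5 forms, N1-C9 drops from a triple to a double bond, and C6-C5 drops to a single bond. The product keeps the old ring and adds a new five-membered ring of C6, C9, N1, C3 and C5, with C6 and C5 shared between the two rings.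

As drawn, from left to right, this step is a 1,3-dipolar cycloaddition of a nitrile ylide to an alkene.

The drawing leaves the energies open. How high is the saddle point above the two separated partners? How much energy does the whole step release? And how much does the barrier shift when a different level is applied to the same structures? The saddle point and the minima on both sides were optimised at B3LYP-D3(BJ)/def2-SVP, and every further level here is a single point on those geometries. For the energies, the level is B3LYP-D3(BJ)/def2-SVP in the gas phase, the energies are given in electronic energy and a barrier is counted from the separated molecules, unless something else is named.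

At the level of the geometry itself, the step has a 4.3 kcal/mol barrier at B3LYP-D3(BJ)/def2-SVP in the gas phase, in electronic energy, above the separated molecules. Its end point comes with a -71.9 kcal/mol reaction energy at B3LYP-D3(BJ)/def2-SVP in the gas phase, in electronic energy, between the separate, relaxed molecules of the two sides.

Now we change the functional and leave the basis set alone. The calculation assigns the step a 3.5 kcal/mol barrier at PBE0-D3(BJ)/def2-SVP//B3LYP-D3(BJ)/def2-SVP in the gas phase, in electronic energy, above the separated molecules. The two sides are separated by a -81.7 kcal/mol reaction energy at PBE0-D3(BJ)/def2-SVP//B3LYP-D3(BJ)/def2-SVP in the gas phase, in electronic energy, between the separate, relaxed molecules of the two sides. Against the starting level, set against B3LYP-D3(BJ)/def2-SVP, PBE0-D3(BJ)/def2-SVP//B3LYP-D3(BJ)/def2-SVP moves the barrier, counted from the separated molecules, by 0.8 kcal/mol: the two values count as about the same; both barriers are in electronic energy in the gas phase.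

Next we keep that functional and change the basis set, which brings us to PBE0-D3(BJ)/def2-TZVP. Here the step has a 5.9 kcal/mol barrier at PBE0-D3(BJ)/def2-TZVP//B3LYP-D3(BJ)/def2-SVP in the gas phase, in electronic energy, above the separated molecules. For the two sides, this single point yields a -77.7 kcal/mol reaction energy at PBE0-D3(BJ)/def2-TZVP//B3LYP-D3(BJ)/def2-SVP in the gas phase, in electronic energy, between the separate, relaxed molecules of the two sides. Once again we set it beside the starting level: set against B3LYP-D3(BJ)/def2-SVP, PBE0-D3(BJ)/def2-TZVP//B3LYP-D3(BJ)/def2-SVP raises the barrier, counted from the separated molecules, by 1.6 kcal/mol; both barriers are in electronic energy in the gas phase.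

One further functional remains, in M06-2X/def2-TZVP. On the same structures the step now has an 8.3 kcal/mol barrier at M06-2X/def2-TZVP//B3LYP-D3(BJ)/def2-SVP in the gas phase, in electronic energy, above the separated molecules. Its two sides are linked by a -74.2 kcal/mol reaction energy at M06-2X/def2-TZVP//B3LYP-D3(BJ)/def2-SVP in the gas phase, in electronic energy, between the separate, relaxed molecules of the two sides. The last comparison with the starting level is this one: set against B3LYP-D3(BJ)/def2-SVP, M06-2X/def2-TZVP//B3LYP-D3(BJ)/def2-SVP raises the barrier, counted from the separated molecules, by 4.0 kcal/mol; both barriers are in electronic energy in the gas phase.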